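The bonds to be made and broken lie between the named atoms of `C[C@@H:7](N)[CH:8]=[C:3]=O>>C[C@@:7]1(N)[C:3](=O)[CH2:8]1`. The steps of one class all share one pattern of changing bonds between the same elements; in this step a carbon-carbon bond forms, a carbon-hydrogen bond forms, a carbon-hydrogen bond breaks and a carbon-carbon double bond becomes a single bond; the members are steps that start from one molecule, taken from a public data set and computed anew. The class takes in which changing bonds share an atom and leaves out all else in a structure; in size the members go up to 9 non-hydrogen atoms. The reactant is a ketene with an open carbon chain that runs from the methyl carbon through C7 and C8 to C3. C3 carries the oxygen by a double bond and is joined by a second double bond to C8. C8 bears one hydrogen of its own and is bonded to C7. C7 is a stereocentre with four different substituents: the methyl group, an amino group, the hydrogen H7 and C8. C3 has no bond to C7 in the reactant, and C8 stands between them. H7 changes its partner: the C7-H7 bond breaks and the C8-H7 bond forms, which links H7 to the neighbouring carbon. The C7-C3 bond forms between the two carbons on either side of C8, and C8-C3 drops to a single bond. At the saddle point the reacting atoms C7, H7, C8 and C3 form a ring of four atoms. The product is a cyclopropanone, with a new three-membered ring of C7, C3 and C8. In it C7 bears the methyl and amino groups and no hydrogen, C8 is a methylene carbon with the former H7 as its second hydrogen, and C3 is the ring's carbonyl carbon. In this class one molecule passes through the saddle point; its barriers here are measured from the minimum at the reactant end of the path, at B3LYP-D3(BJ)/def2-SVP, on that level's own geometries and harmonic frequencies, the gas ideal at 1 atm, 298.15 K. To the electronic barrier are added the changes in zero-point energy and thermal enthalpy and the entropy term, which is minus the temperature times the change in entropy. In electronic energy the barrier is 69.5 kcal/mol, in free energy 67.4 kcal/mol: this step's correction comes to -2.1 kcal/mol. The class is counted over 53 steps: their median correction is -3.0 kcal/mol, and four in five of them fall between -4.1 kcal/mol and -1.1 kcal/mol; the step told here lies inside that range. The rule to carry over: electronic barrier less 3.0 kcal/mol gives the barrier in free energy, within 1.9 kcal/mol for at least four in five counted steps. Tried on this step: 69.5 kcal/mol with 3.0 kcal/mol taken off comes to 66.5 kcal/mol; the calculation gives 67.4 kcal/mol: 0.9 kcal/mol off, inside the margin.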